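`O=[C:4]=[CH:2]Cl.CCOC[CH:6]=[O:1]`

Notes to self on this one step, so I can find my way back later.

Two bonds form: C2-C6 joins the chlorine-bearing carbon of `O=[C:4]=[CH:2]Cl` to the carbonyl carbon of `CCOC[CH:6]=[O:1]`, and C4-O1 joins the central carbon of `O=[C:4]=[CH:2]Cl` to the aldehyde oxygen. Nothing on the list breaks outright. C2-C4 drops to a single bond, and C6-O1 drops to a single bond. The drawn product `CCOC[C@H:6]1[O:1][C:4](=O)[C@H:2]1Cl` holds a four-membered ring of C2, C4, O1 and C6, with the chlorine on C2, the ethoxymethyl chain on C6 and a carbonyl oxygen on C4.

The saddle point and the minima on both sides were optimised at B3LYP-D3(BJ)/def2-SVP, and every other level in these notes is a single point on those geometries. Open questions: how high is the barrier for this step, what is the reaction energy, and how far do both numbers differ from level to level?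

Start at home. The level is B3LYP-D3(BJ)/def2-SVP in the gas phase and the energies are given in electronic energy, unless something else is named; a barrier is counted from the separated molecules. The calculation gives a barrier in electronic energy above the separated molecules at B3LYP-D3(BJ)/def2-SVP in the gas phase that comes to 12.1 kcal/mol. For the step as a whole, I note a reaction energy of -38.7 kcal/mol in electronic energy between the separate, relaxed molecules of the two sides at B3LYP-D3(BJ)/def2-SVP in the gas phase.

Now the other levels, one functional after another on one basis set. On those geometries the calculation brings a barrier in electronic energy above the separated molecules at B3LYP/6-31G(d)//B3LYP-D3(BJ)/def2-SVP in the gas phase that comes to 19.6 kcal/mol. The balance of the step is a reaction energy of -32.9 kcal/mol in electronic energy between the separate, relaxed molecules of the two sides at B3LYP/6-31G(d)//B3LYP-D3(BJ)/def2-SVP in the gas phase. How far is that from home? Going from B3LYP-D3(BJ)/def2-SVP to B3LYP/6-31G(d)//B3LYP-D3(BJ)/def2-SVP, in electronic energy in the gas phase, raises the barrier, counted from the separated molecules, by 7.5 kcal/mol.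

Next in line is the same functional with its dispersion term. Here I write down a barrier in electronic energy above the separated molecules at B3LYP-D3(BJ)/6-31G(d)//B3LYP-D3(BJ)/def2-SVP in the gas phase that comes to 11.3 kcal/mol, and for the overall step, a reaction energy of -39.1 kcal/mol in electronic energy between the separate, relaxed molecules of the two sides at B3LYP-D3(BJ)/6-31G(d)//B3LYP-D3(BJ)/def2-SVP in the gas phase. Against home: going from B3LYP-D3(BJ)/def2-SVP to B3LYP-D3(BJ)/6-31G(d)//B3LYP-D3(BJ)/def2-SVP, in electronic energy in the gas phase, moves the barrier, counted from the separated molecules, by 0.8 kcal/mol, which counts as about the same.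

Keeping the basis set, I turn to the next functional. What do the two numbers come to? The step has a barrier in electronic energy above the separated molecules at M06-2X/6-31G(d)//B3LYP-D3(BJ)/def2-SVP in the gas phase that comes to 14.7 kcal/mol, along with a reaction energy of -43.0 kcal/mol in electronic energy between the separate, relaxed molecules of the two sides at M06-2X/6-31G(d)//B3LYP-D3(BJ)/def2-SVP in the gas phase. Going from B3LYP-D3(BJ)/def2-SVP to M06-2X/6-31G(d)//B3LYP-D3(BJ)/def2-SVP, in electronic energy in the gas phase, raises the barrier, counted from the separated molecules, by 2.6 kcal/mol.

Then a change of basis set. On those geometries the calculation yields a barrier in electronic energy above the separated molecules at M06-2X/def2-TZVP//B3LYP-D3(BJ)/def2-SVP in the gas phase that comes to 18.0 kcal/mol. Beside it goes a reaction energy of -37.0 kcal/mol in electronic energy between the separate, relaxed molecules of the two sides at M06-2X/def2-TZVP//B3LYP-D3(BJ)/def2-SVP in the gas phase. Going from B3LYP-D3(BJ)/def2-SVP to M06-2X/def2-TZVP//B3LYP-D3(BJ)/def2-SVP, in electronic energy in the gas phase, raises the barrier, counted from the separated molecules, by 5.9 kcal/mol.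

The last entry in my notes is another functional. This one has a barrier in electronic energy above the separated molecules at PBE0-D3(BJ)/def2-TZVP//B3LYP-D3(BJ)/def2-SVP in the gas phase that comes to 13.4 kcal/mol. For the overall step I record a reaction energy of -40.8 kcal/mol in electronic energy between the separate, relaxed molecules of the two sides at PBE0-D3(BJ)/def2-TZVP//B3LYP-D3(BJ)/def2-SVP in the gas phase. And the distance from home? Going from B3LYP-D3(BJ)/def2-SVP to PBE0-D3(BJ)/def2-TZVP//B3LYP-D3(BJ)/def2-SVP, in electronic energy in the gas phase, raises the barrier, counted from the separated molecules, by 1.3 kcal/mol.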